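Groups first: on the left of `O=[C:3]=[CH:2]F.CC(C)[CH:5]=[O:4]>>CC(C)[C@H:5]1[C@@H:2](F)[C:3](=O)[O:4]1` a fluorine and one hydrogen sit on C2, and an isopropyl group and one hydrogen sit on C5.

As drawn, from left to right, this step is a [2+2] cycloaddition of a ketene with a carbonyl compound to a beta-lactone.

The ketene here is fluoroketene: C2 is double-bonded to C3, and C3 is double-bonded to an oxygen that carries no label. C3 bears no hydrogen and no other group, so those two double bonds are all it has. The carbonyl compound is isobutyraldehyde: C5 is double-bonded to O4, and the carbon next to C5 is the branching carbon of the isopropyl group, with two methyl groups and one hydrogen on it. O4 bears nothing else. The reacting atoms are two neighbouring atoms from each molecule: C2 and C3 from the ketene, C5 and O4 from the aldehyde.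

Two bonds form, each joining one molecule to the other. C2-C5 is a new carbon-carbon bond, from the fluorine-bearing carbon to the aldehyde carbon. C3-O4 is a new carbon-oxygen bond, from the central ketene carbon to the aldehyde oxygen. Note the pairing: C2 with C5, C3 with O4. C2-C3 drops to a single bond, and C5-O4 drops to a single bond. Nothing breaks and nothing leaves; every atom of both molecules stays in the product.

The product is a four-membered ring of C2, C3, O4 and C5. C3 now bears the unlabelled oxygen as a ring carbonyl, C2 bears the fluorine and a hydrogen, C5 bears the isopropyl group and a hydrogen, and the drawing gives both C2 and C5 stereo marks.

Counted from the separated molecules; in this class two molecules meet at the saddle point; all at B3LYP-D3(BJ)/def2-SVP, geometries and harmonic frequencies too, as ideal gases at 298.15 K and 1 atm each.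

Added here are the changes in zero-point energy and thermal enthalpy and the entropy term, which is minus the temperature times the change in entropy.

This reaction's barrier: 12.6 kcal/mol in electronic energy, 27.8 kcal/mol in free energy; the correction is +15.2 kcal/mol.

Two molecules become one unit at the saddle point, so free motion turns into vibration: the entropy term alone comes to +14.2 kcal/mol.

In the 380 reactions counted for this class the median correction is +14.2 kcal/mol, four in five from +13.6 kcal/mol to +15.1 kcal/mol; here it lies over that range.

Adding 14.2 kcal/mol to the electronic barrier of each of these reactions gave the one in free energy to within 0.9 kcal/mol in at least four cases in five: the margin to keep.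

12.6 kcal/mol plus 14.2 kcal/mol makes 26.8 kcal/mol; computed: 27.8 kcal/mol; the gap, 1.0 kcal/mol, lies outside the margin.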